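Groups at the reacting atoms, straight from the drawing of `C[C:3]1=[C:4](c2ccco2)[CH2:7][C:1](=O)[O:6][CH2:9]1>>C[C:3]([C:4](c1ccco1)=[CH2:7])=[CH2:9].O=[C:1]=[O:6]`: C3 carries a methyl group, C4 carries a furan ring bound through the carbon next to the furan oxygen, C7 and C9 are methylene carbons, and C1 is the carbonyl carbon of the ester group, with O6 as the ester's ring oxygen.

The step drawn here, read from left to right, is a retro-hetero-Diels-Alder loss of carbon dioxide from a 3,6-dihydro-2-pyranone to a diene.

Note to self on the reactant: it is a six-membered ring with the ester built into it. Going round: C3 is double-bonded to C4, C4 is joined to C7, C7 to the carbonyl carbon C1, C1 to O6, O6 to C9, and C9 back to C3. So C7 sits between the alkene carbon C4 and the carbonyl carbon C1, and C9 sits between the alkene carbon C3 and the ring oxygen O6. The carbonyl oxygen on C1 has no label and stays on C1. The furan ring is drawn the same on both sides, and no hydrogen moves.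

Two bonds break, C7-C1 and C9-O6. They flank the O6-C1 unit, so the ring is cut in two places and the molecule splits in two. O6-C1 rises to a double bond, which leaves C1 in carbon dioxide with a double bond to each oxygen. In the carbon fragment, C7-C4 rises to a double bond, C3-C9 rises to a double bond, and C4-C3 drops to a single bond. What is new is an open diene with methylene ends at C7 and C9, the furan ring on C4 and the methyl group on C3.

Gas phase, electronic energies, barriers from the reactant at its lowest located minimum; the geometries come from B3LYP-D3(BJ)/def2-SVP.

This step's barrier is 38.0 kcal/mol at B3LYP-D3(BJ)/def2-SVP and 43.9 kcal/mol at ωB97M-V/def2-TZVP: it moves by +5.9 kcal/mol.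

The class's own record, 476 steps computed alike: a median move of +5.8 kcal/mol, eight of ten from +4.9 kcal/mol to +7.3 kcal/mol: this step lies inside that span.

For a next step of this class computed alike: add the class's median to the barrier at B3LYP-D3(BJ)/def2-SVP and allow for 1.5 kcal/mol: so near the sum came to the barrier at ωB97M-V/def2-TZVP in eight of ten or more of these steps.

Held against this step: the sum, 43.8 kcal/mol, lies 0.1 kcal/mol from the barrier at ωB97M-V/def2-TZVP, 43.9 kcal/mol: inside the allowance.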